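`Br[C:3]#[N+:1][O-:2].COC(=O)[C:5](Cl)=[CH2:4]`

On seeing the two structures, the forecaster pictured a dipole of carbon, nitrogen and oxygen adding across a carbon-carbon double bond in one transition state. The drawn structures show what has to happen. One reactant is a linear chain of bromine, carbon, nitrogen and oxygen, with a formal positive charge on nitrogen and a formal negative charge on oxygen. The other is an alkene whose one end is an unsubstituted methylene group and whose other end bears both a chlorine atom and a methyl ester group. In the product these pieces are joined in a ring of five atoms, made of C3, N1, O2, C4 and C5, with the bromine still on C3 and the chlorine and the ester group still on C5. To name the reactants, partner A is `[O-:2][N+:1]#[C:3]Br`, which bears N1, O2 and C3, and partner B is `[CH2:4]=[C:5](Cl)C(=O)OC`, which bears C4 and C5. Two new bonds close the ring: C3-C5 forms, and O2-C4 forms. As drawn, C3-N1 drops to a double bond, and C5-C4 drops to a single bond.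

The forecaster reasoned that the alkene, with chlorine and ester on one carbon, should take up electron density from the dipole. It reasoned that the unsubstituted end should accept most readily and that the oxygen end of the dipole should donate most strongly. The bond from oxygen to the methylene carbon was therefore expected to be the shorter of the two at the saddle point. The forecaster thought that the doubly substituted carbon could tolerate a long, weak forming bond, since its two groups should stabilise whatever radical or anionic character gathers there. Both forming bonds were expected to stand well above their final ring values, so the forecaster concluded that the transition state should lie early on the path. For the barrier, the forecaster argued that a dipole of this kind should react readily with such an alkene and that the bromine should make it more reactive still. It reasoned as well that attaching the dipole carbon to the doubly substituted end should cost something, and that the nearness of the ester group in the s-cis arrangement should add to that cost. A middling value counted from the complex was what it guessed.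

The geometry comes before the energies. At the saddle point, where the ester carbonyl group is s-cis to the reacting double bond, the reacting atoms form a ring of five atoms, and the optimised structure has a C3-C5 distance of 2.28 Å at the transition state. On this carbon-carbon contact, the forecast of 2.32 Å for C3-C5 was 0.04 Å too long, which counts as a hit. The same structure shows an O2-C4 distance of 2.19 Å. The forecast of 2.18 Å for O2-C4 was 0.01 Å too short, which counts as a hit. For reference, the closed ring has a C3-C5 distance of 1.52 Å at the product end of the path and an O2-C4 distance of 1.44 Å.

How far the bonding has changed at these distances is a question of bond orders, and by bond order is meant the Wiberg bond order in the IAO basis, by charge the IAO charge, at B3LYP-D3(BJ)/def2-SVP. In the calculation, C3-C5 has made 25% of its change in bond order at the transition state, and O2-C4 has made 29% of its change in bond order. Within the dipole, the saddle point keeps a bond order of 2.08 for C3-N1, and the alkene keeps a bond order of 1.57 for C5-C4. As to the place of the saddle point on the path, the blind forecast that the transition state would be early holds: this is an early transition state.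

The energies remain, and a convention is needed for them: what follows is electronic energy at ωB97M-V/def2-TZVP on geometries from B3LYP-D3(BJ)/def2-SVP in the gas phase wherever nothing else is named, with each barrier counted from the complex of the two partners. Reaching the saddle-point geometry costs each reactant something, and the electronic distortion energy of partner B at B3LYP-D3(BJ)/def2-SVP in the gas phase, 4.7 kcal/mol, is smaller than that of partner A, 16.8 kcal/mol. Against these costs stands an electronic interaction energy of -15.8 kcal/mol between the two distorted partners at the transition state at B3LYP-D3(BJ)/def2-SVP in the gas phase. Ring closure comes with a reaction energy of -47.3 kcal/mol in electronic energy between the minima at the two ends of the path at ωB97M-V/def2-TZVP//B3LYP-D3(BJ)/def2-SVP in the gas phase. The climb to the saddle point comes out as a 14.9 kcal/mol barrier in electronic energy above the complex of the two partners at ωB97M-V/def2-TZVP//B3LYP-D3(BJ)/def2-SVP in the gas phase. Concerning this height, the blind forecast of 14.5 kcal/mol for the barrier in electronic energy above the complex of the two partners at ωB97M-V/def2-TZVP//B3LYP-D3(BJ)/def2-SVP in the gas phase was 0.4 kcal/mol too low, which counts as a hit.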